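Picture a forecaster who has the structures in front of it, the bonds that change, the level and the medium. It could see no energy and no distance from any calculation. You get the same view: `c1cc(sc1)C(=O)c1c2nccc(-c3[cH:7][cH:5][cH:8][c:9](c3)N(CCCF)C(=O)CC)n2nc1.[CH3:3]>>c1(C(=O)c2c3nccc(n3nc2)C2C=[C:9](N(CCCF)C(CC)=O)[C@@H:8]([CH3:3])[CH:5][CH:7]=2)sccc1`. In kind, the step is an attack of a small carbon radical on a ring carbon of a six-membered aromatic ring. What can you read off? In the substrate, C8 carries a hydrogen and is bonded to C5 and C9, and C9 carries the amide nitrogen. The one new bond is C8-C3, and nothing breaks.

So how high should the barrier be, and how long should the forming bond be? The forecaster reasoned that the main cost would lie in disturbing the aromatic ring. It reasoned that the step should release energy and that the transition state should be early. The forecaster pictured plain benzene as its reference.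

What should the substituents change? The forecaster reasoned that the unpaired electron would spread onto C5, onto C9 and onto the ring carbon para to C8. It judged that para carbon to be the important one, since spin there could spread into the bicyclic heteroaromatic system with its thienyl ketone. That conjugation should stabilize the product and to a moderate degree the transition state. The nitrogen on C9 should add a little further stabilization. The amide next to C8 should hinder the methyl slightly, but the forecaster judged that penalty to be small. Attraction between the radical and the large substrate should lower the energy a little more. It expected a barrier below that of benzene and a transition state slightly earlier than for benzene, with a forming bond at the long end of its benzene estimate.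

Now to the calculation. Barriers count from the isolated molecules, as gas-phase electronic energy. The neural network potential OrbMol v2 yielded the energies and structures.

How high is the climb? The computation finds an 8.7 kcal/mol barrier. The blind forecast of 6.5 kcal/mol for the barrier proved 2.2 kcal/mol too low. For the step as a whole, you have a reaction energy of -18.2 kcal/mol between the separate, relaxed molecules of the two sides. The barrier comes from one initial conformer.

Now the ring. You begin with C8-C5 at 1.39 Å at the reactant end, a C9-C8 distance of 1.39 Å at the reactant end of the path and a C5-C7 distance of 1.39 Å at the path's reactant end. Beside these pictures stand a C8-C5 distance of 1.42 Å at the transition state, a C9-C8 distance of 1.42 Å at the transition state and a C5-C7 distance of 1.37 Å at the saddle. Then come a C8-C5 distance of 1.50 Å at the path's end, a C9-C8 distance of 1.51 Å in the path's last minimum and a C5-C7 distance of 1.34 Å at the product end of the path.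

For the new bond, you have C8-C3 at 1.55 Å at the path's end. And how far apart are the two carbons at the saddle point? The optimised structure shows C8-C3 at 2.18 Å at the saddle point. The guess of 2.30 Å for C8-C3 lay 0.12 Å too long. The potential aims to copy ωB97M-V in def2-TZVPD. The energy of the separated reactants was raised by four tenths of a kcal/mol, to agree with DFT on similar steps.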